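Which bonds have to be made and broken in `Clc1cccc([C:3](c2cccc(Cl)c2)=[O+:7][O-:9])c1.[NH3:1]>>Clc1cccc([C:3](c2cccc(Cl)c2)([O:7][OH:9])[NH2:1])c1`?

Two bonds have to be made, C3-N1 and O9-H1, and one has to be broken, N1-H1. As drawn, from left to right, this step is an addition of an N-H bond across a carbonyl oxide.

The left side holds two separate molecules. In the carbonyl oxide, the reacting carbon C3 carries two aryl rings, each a benzene ring with a chlorine atom meta to C3. C3-O7 is drawn as a double bond. O7 bears a formal positive charge, and the terminal oxygen, O9, bears a formal negative charge, which leaves the molecule neutral overall. The partner is ammonia, whose nitrogen N1 bears three hydrogens; H1 is one of them.

The right side holds one molecule, and every atom of the two molecules on the left appears in it. N1 is now part of an amino group on C3 and keeps two hydrogens. The former H1 is bonded to O9, and O7 and O9 now form a hydroperoxy group on C3, with O7 as the oxygen attached to the carbon. C3-O7 drops to a single bond. Both oxygens are formally neutral on the right, and C3 has four single bonds: to N1, to O7 and to its two aryl rings.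

Energies, geometries and harmonic frequencies alike come from B3LYP-D3(BJ)/def2-SVP, gas phase; the class is one in which two molecules become one; both reaction energies are differences between the separate, relaxed molecules of the two sides, product side less reactant side; each species counts as an ideal gas at 1 atm, 298.15 K; what is called the entropy term is minus the temperature times the change of entropy: plus where entropy is lost, minus where it is gained. A correction of +13.9 kcal/mol leads from this step's reaction energy of -41.8 kcal/mol in electronic energy to -27.9 kcal/mol in free energy. +11.2 kcal/mol is the entropy term by itself: two freely moving molecules have become one, which trades translation and rotation for vibration; zero-point energy and thermal enthalpy make up the other +2.7 kcal/mol of the correction. Across all classes, over 30,148 computed steps in which two molecules become one (none larger than 28 non-hydrogen atoms), the corrections centre on a median of +18.1 kcal/mol, with four in five between +16.0 kcal/mol and +19.8 kcal/mol; where no class is known, the rule by the count of molecules serves: add 18.1 kcal/mol to the electronic reaction energy and keep a margin of 2.1 kcal/mol. That margin comes from the classes counted, most of them cycloadditions, and does not hold for every class: many steps that join two molecules add only about 15 kcal/mol. In this one class 41 steps are counted: median correction +15.8 kcal/mol, four fifths of them between +13.9 kcal/mol and +17.2 kcal/mol; the step told here stands at the lower end of that range. Knowing the class sharpens the estimate: add 15.8 kcal/mol to the electronic reaction energy of a further step to reach the one in free energy, margin 1.9 kcal/mol (how far that range reaches from its median: at least four in five of the counted steps stay within that margin); it is the correction's spread that the margin measures: how accurate the reaction energy is at this level is another matter. The rule by the count of molecules, worked on this step, gives -23.7 kcal/mol where the calculation has -27.9 kcal/mol: 4.2 kcal/mol apart, outside that rule's margin of 2.1 kcal/mol. Worked with the class's median, -41.8 kcal/mol plus 15.8 kcal/mol comes to -26.0 kcal/mol, which lies 1.9 kcal/mol from the computed -27.9 kcal/mol, inside the class's margin of 1.9 kcal/mol; here the class's rule comes nearer.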